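Look at the drawing and start with the groups around the reacting atoms: `CC(C)(C)C[CH2:9][C:2](=O)[CH:5]=[N+:4]=[N-:6]>>CC(C)(C)C[CH2:9][CH:5]=[C:2]=O.[N:4]#[N:6]`. C2 is a carbonyl carbon with two carbon neighbours. One neighbour is C5, which bears one hydrogen and the diazo group, N4 and N6 in a row, with the formal positive charge on N4 and the formal negative charge on N6. The other neighbour is C9, a methylene carbon with two hydrogens, joined onward to a second methylene group that carries the tert-butyl group.

The step drawn here, read from left to right, is a Wolff rearrangement.

So what has to change? Take the carbon skeleton. In the reactant, C2 links C9 and C5. Which bond is lost there? C9-C2 breaks, and a new bond, C9-C5, forms, so the alkyl chain ends up bonded to C5. And the diazo group? C5-N4 breaks, and N4 and N6 leave as a separate molecule, dinitrogen, drawn with a triple bond between them in place of the double bond of the reactant. C2-C5 rises to a double bond. What stays untouched? The carbonyl oxygen stays on C2, the hydrogen stays on C5, the two hydrogens stay on C9, and the rest of the chain, tert-butyl group included, has no bond among the changes. What is new in the organic product? It is a ketene: C2 now bears double bonds to the oxygen and to C5, C5 bears C9 and its hydrogen, and both formal charges are gone.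

Counted from the reactant at its lowest located minimum: electronic energies, gas phase, geometries from B3LYP-D3(BJ)/def2-SVP throughout. This step's barrier reads 43.7 kcal/mol at B3LYP-D3(BJ)/def2-SVP and 33.5 kcal/mol at ωB97M-V/def2-TZVP, a move by -10.2 kcal/mol. The 97 steps of its class computed alike show -10.2 kcal/mol in the median for that change, eight of ten between -11.1 kcal/mol and -8.2 kcal/mol: this step lies inside that span. Add the class's median to a barrier at B3LYP-D3(BJ)/def2-SVP: in eight of ten or more of these steps the sum lay within 2.0 kcal/mol of the barrier at ωB97M-V/def2-TZVP; on a next step of the class allow for as much. Held against this step: the sum, 33.5 kcal/mol, lies 0.0 kcal/mol from the barrier at ωB97M-V/def2-TZVP, 33.5 kcal/mol: inside the allowance.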